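Look at the ring first. `N#CC[C:4]1=[CH:1][C@H:5](c2ccccc2)[O:7][C:2](=O)[CH2:3]1` is a lactone with a six-membered ring. C2 is the ester carbonyl carbon, bonded to the ring oxygen O7. C3 is a methylene that links C2 to C4. C4 carries a cyanomethyl group and a double bond to C1. C5 holds the phenyl group, one hydrogen and O7, and it is joined to C1.

Two bonds break, C3-C2 and C5-O7, and carbon dioxide leaves with C2 and O7. O7-C2 rises to a double bond in that carbon dioxide. In the piece left behind, C3-C4 rises to a double bond, C1-C5 rises to a double bond, and C4-C1 drops to a single bond. The result is a diene with a methylene end at C3 and the phenyl group on C5.

Both paths start from this reactant and change these same bonds. The fork lies at the C1-C5 double bond of the product. One path gives the Z-alkene `C=C(/C=C\c1ccccc1)CC#N` and the other gives the E-alkene `C=C(/C=C/c1ccccc1)CC#N`. Written out for the Z-alkene path, the change is `N#CC[C:4]1=[CH:1][C@H:5](c2ccccc2)[O:7][C:2](=O)[CH2:3]1>>N#CC[C:4](/[CH:1]=[CH:5]\c1ccccc1)=[CH2:3].O=[C:2]=[O:7]`.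

The forecaster reasoned that the phenyl group on C5 would point away from the ring on the way to the E-alkene. The forecaster expected that the phenyl group would be forced inward on the way to the Z-alkene, toward the inside hydrogen on C3 and the group on C4. The forecaster reasoned that a phenyl group twisted to ease that contact would conjugate less well with the emerging double bond. The forecaster judged that this penalty would be smaller than the full gap between the two products, since the transition state would be only partway to the diene. The forecaster expected that the E-alkene path would have the lower barrier, and it guessed a figure for the gap.

The level is ωB97M-V/def2-TZVP//B3LYP-D3(BJ)/def2-SVP in the gas phase and the energies are given in electronic energy, unless something else is named; a barrier is counted from the reactant at its lowest located minimum. As to the order of the two barriers, the blind forecast that the E-alkene path would have the lower barrier holds: the barrier in electronic energy above the reactant at its lowest located minimum at ωB97M-V/def2-TZVP//B3LYP-D3(BJ)/def2-SVP in the gas phase on the E-alkene path, 37.5 kcal/mol, is lower than that on the Z-alkene path, 45.4 kcal/mol. The blind forecast of 3.5 kcal/mol for the gap by which the E-alkene path would lie below the other, both barriers taken in electronic energy above the reactant at its lowest located minimum at ωB97M-V/def2-TZVP//B3LYP-D3(BJ)/def2-SVP in the gas phase, came out 4.4 kcal/mol too small.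

In the calculation, the barrier in electronic energy above the reactant at its lowest located minimum at ωB97M-V/def2-TZVP//B3LYP-D3(BJ)/def2-SVP in the gas phase of the Z-alkene path lies 7.9 kcal/mol above that of the E-alkene path, and the E-alkene path is favoured over the Z-alkene path, of the paths computed. The two products differ as end points too: the reaction energy in electronic energy between the separate, relaxed molecules of the two sides at ωB97M-V/def2-TZVP//B3LYP-D3(BJ)/def2-SVP in the gas phase on the Z-alkene path, 4.0 kcal/mol, is higher than that on the E-alkene path, -0.5 kcal/mol. At this level, the forecaster's guess that the penalty at the transition state would be smaller than the gap between the products does not hold.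

Now to the transition states themselves. Both can be placed along their paths: the transition state is central in both paths. What do the two breaking bonds look like there? The optimised Z-alkene structure has 1.78 Å for C3-C2 and 2.31 Å for C5-O7 at the Z-alkene transition state. The optimised E-alkene structure shows 1.71 Å for C3-C2 and 2.27 Å for C5-O7 at the E-alkene transition state.

A word on bond orders comes next: the bond orders are of Wiberg's kind, in the IAO basis, at B3LYP-D3(BJ)/def2-SVP. How do the two breaking bonds compare within each structure? At the Z-alkene transition state, C3-C2 is less advanced than C5-O7, and C5-O7 is further along than C3-C2 at the E-alkene transition state. Across the pair, for the carbon-carbon bond, the share of its change in bond order that C3-C2 has made at the Z-alkene transition state, 37%, is larger than that at the E-alkene transition state, 29%. For the carbon-oxygen bond, the share of its change in bond order that C5-O7 has made at the E-alkene transition state, 75%, and that at the Z-alkene transition state, 78%, are about the same.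

A second pair of barriers sits beside the first: the barrier in electronic energy above the reactant at its lowest located minimum at B3LYP-D3(BJ)/def2-SVP in the gas phase on the Z-alkene path, 37.6 kcal/mol, is higher than that on the E-alkene path, 30.4 kcal/mol.

And the C3-C2 distance at the transition state, does it go along with the barrier?

In this pair the lower barrier in electronic energy above the reactant at its lowest located minimum at ωB97M-V/def2-TZVP//B3LYP-D3(BJ)/def2-SVP in the gas phase goes with the shorter C3-C2 distance at the transition state.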